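Student: How high is the barrier for this loss of dinitrogen and dihydrogen, and how far does the number depend on the level that is named beside it?

Tutor: Let us start with the drawn structure, `N[C:7](N)(/[N:4]=[N:1]\[H])[NH2:3]`. The carbon C7 carries four nitrogen atoms. Two of them are plain amino groups that take no part. The third is N3, an amino nitrogen whose hydrogen H3 is one of the reacting atoms. The fourth is N4, which is doubly bonded to N1, and N1 bears the hydrogen H1.

Now read the products: `[NH:3]=[C:7](N)N`, `[H][H]` and `[N:1]#[N:4]`. To get there, three bonds break and one forms. The bond N3-H3 breaks, and so does N1-H1. The two freed hydrogens join, and H3-H1 forms. The bond C7-N4 breaks, which releases the two nitrogen atoms. What remains adjusts its bond orders: C7-N3 rises to a double bond, and N4-N1 goes from the drawn double bond to the triple bond of dinitrogen. Follow the reacting atoms round, H1, N1, N4, C7, N3, H3 and back to H1, and you have the shape of the transition state, where the reacting atoms form a ring of six atoms.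

The saddle point and the minima on both sides of it were optimised at B3LYP-D3(BJ)/def2-SVP; each other level is a single point on those geometries. Before any energy, the convention: energies are given in electronic energy at B3LYP-D3(BJ)/def2-SVP in the gas phase, unless something else is named, and a barrier is counted from the minimum at the reactant end of the path.

So the open questions are these. How high is the climb at the geometry's own level? What does each other level make of it?

For the climb at the level of the geometries, the calculation finds a 19.7 kcal/mol barrier in electronic energy above the minimum at the reactant end of the path at B3LYP-D3(BJ)/def2-SVP in the gas phase. The products come with a reaction energy of -35.0 kcal/mol in electronic energy between the minima at the two ends of the path at B3LYP-D3(BJ)/def2-SVP in the gas phase.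

Take the closest name next, the one that differs only in the dispersion term. Here going from B3LYP-D3(BJ)/def2-SVP to B3LYP/def2-SVP//B3LYP-D3(BJ)/def2-SVP, in electronic energy in the gas phase, moves the barrier, counted from the minimum at the reactant end of the path, by 0.3 kcal/mol, which counts as about the same.

Then we turn to the two levels with the other basis set. For one of them, going from B3LYP-D3(BJ)/def2-SVP to M06-2X/def2-TZVP//B3LYP-D3(BJ)/def2-SVP, in electronic energy in the gas phase, raises the barrier, counted from the minimum at the reactant end of the path, by 8.8 kcal/mol, and its end points give a reaction energy of -38.9 kcal/mol in electronic energy between the minima at the two ends of the path at M06-2X/def2-TZVP//B3LYP-D3(BJ)/def2-SVP in the gas phase. For the other, going from B3LYP-D3(BJ)/def2-SVP to ωB97M-V/def2-TZVP//B3LYP-D3(BJ)/def2-SVP, in electronic energy in the gas phase, raises the barrier, counted from the minimum at the reactant end of the path, by 9.7 kcal/mol.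

To answer your question with all four side by side, on the geometries optimised at B3LYP-D3(BJ)/def2-SVP, the saddle point's and those of the minima on both sides, the barrier in electronic energy above the minimum at the reactant end of the path in the gas phase comes to 19.7 kcal/mol at B3LYP-D3(BJ)/def2-SVP, 20.0 kcal/mol at B3LYP/def2-SVP, 28.5 kcal/mol at M06-2X/def2-TZVP and 29.4 kcal/mol at ωB97M-V/def2-TZVP.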